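Three bonds are at stake for you in `C1CO[B:4]([CH2:7][CH:5]=[CH2:3])O1.FC[CH:2]=[O:1]>>FC[C@H:2]([CH2:3][CH:5]=[CH2:7])[O:1][B:4]1OCCO1`: C3-C2 and B4-O1 form, and C7-B4 breaks. As drawn, from left to right, this step is an allylboration of an aldehyde. What are you looking at on the left? One molecule is a boron compound: B4 sits in a five-membered ring with two oxygens and two methylene carbons, and it carries a three-carbon chain through C7. That chain runs from C7 through C5 to C3, with its double bond between C5 and C3, and C3 is a methylene end. The other molecule is an aldehyde: C2 bears O1 by a double bond, one hydrogen and a fluoromethyl group. What else changes as the new bonds appear? C3-C5 drops to a single bond, C5-C7 rises to a double bond, and O1-C2 drops to a single bond. In the product, C2 is a stereocentre, and O1 bridges it to B4. And the saddle point? There the reacting atoms form a ring of six atoms, in a boat shape. Geometries from B3LYP-D3(BJ)/def2-SVP; on them electronic energies in the gas phase, barriers from the separated molecules. This step's barrier reads 11.7 kcal/mol at B3LYP/def2-SVP and 3.6 kcal/mol at B3LYP-D3(BJ)/def2-SVP, a move by -8.1 kcal/mol. Eight of ten of the 56 steps of its class computed alike show a move between -10.1 kcal/mol and -7.9 kcal/mol, with a median of -9.2 kcal/mol: this step lies inside that span. For a next step computed alike expect the barrier at B3LYP-D3(BJ)/def2-SVP within 1.3 kcal/mol of its barrier at B3LYP/def2-SVP plus the class's median: of the steps counted, eight of ten or more bear that out. For this step the sum of 11.7 kcal/mol and the median is 2.5 kcal/mol; the barrier at B3LYP-D3(BJ)/def2-SVP is 3.6 kcal/mol, 1.1 kcal/mol away, within the allowance; without the median the distance is 8.1 kcal/mol. This step is itself among the 56 steps counted.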